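Start with what sits on and next to the reacting atoms in this reaction: `[CH2:1]=[N+:3]=[N-:7].C/[CH:5]=[N:2]/c1ccc(F)cc1>>C[C@@H:5]1[CH2:1][N:3]=[N:7][N:2]1c1ccc(F)cc1`. The step drawn here, read from left to right, is a 1,3-dipolar cycloaddition of a diazo compound to an imine.

What do you have on the left? The diazo compound is a chain of three atoms: C1, N3 and N7. C1 is a methylene end that bears two hydrogens and nothing else. N3, in the middle, bears the formal positive charge, and N7, at the terminus, bears the formal negative charge. Neither nitrogen carries a substituent.

Now the imine. C5 and N2 are joined by a double bond. C5 bears one hydrogen and a methyl group. N2 bears no hydrogen; it carries a para-fluorophenyl group, with the fluorine on the ring carbon opposite the one joined to N2.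

Which atoms meet? Read the labels across the arrow. C1-C5 forms, and N7-N2 forms, so two bonds form, one between two carbons and one between two nitrogens. What becomes of the double bonds at the reacting ends? C1-N3 drops to a single bond, and C5-N2 drops to a single bond. No bond breaks, and every atom of both molecules ends up in the one product.

That product holds a new five-membered ring of C1, N3, N7, N2 and C5, with a nitrogen-nitrogen double bond in it and no formal charges left. C5 is now a stereocentre, and N2 is a ring nitrogen with its para-fluorophenyl group.

Counted from the separated molecules: electronic energies, gas phase, geometries from B3LYP-D3(BJ)/def2-SVP throughout. From M06-2X/def2-TZVP to ωB97M-V/def2-TZVP this step's barrier goes from 18.1 kcal/mol to 17.2 kcal/mol: by -0.9 kcal/mol. Its class, 54 steps computed alike, has a median of -1.8 kcal/mol for that change, with eight of ten from -2.4 kcal/mol to -0.9 kcal/mol: this step lies at the upper edge of that span. In eight of ten or more of these steps the class's median, added to the barrier at M06-2X/def2-TZVP, gave the barrier at ωB97M-V/def2-TZVP to within 0.9 kcal/mol: on a next step of the class computed alike allow for that much. For this step the sum is 16.3 kcal/mol and the barrier at ωB97M-V/def2-TZVP 17.2 kcal/mol: 0.9 kcal/mol apart, within the allowance; without the median added the miss is 0.9 kcal/mol; this step is one of the 54 steps counted.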